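How high is the barrier for this ring to lose dinitrogen, and what does its transition state look like?

Let us begin with what a forecaster could see and what stayed hidden. The forecaster had the drawn structures, the bonds that change, the level of theory and the medium, and it had no number from the calculation: no energy, no distance, no bond order. The reactant `[CH:4]1=[CH:2][C@H:5](C2CC2)[N:1]=[N:8][CH2:7]1` is a six-membered ring with an azo unit in it. Walk round the ring and you meet C5, C2, C4, C7, N8 and N1, and then C5 again. C2 and C4 share the double bond of the carbon chain, and N8 and N1 share the other double bond. C5 carries the cyclopropyl group, while C7 is a plain methylene end. The products are the diene `[CH2:7]=[CH:4]/[CH:2]=[CH:5]\C1CC1` and dinitrogen `[N:1]#[N:8]`. Two bonds break, C5-N1 and C7-N8. C5-C2 and C4-C7 rise to double bonds, C2-C4 drops to a single bond, and N8-N1 rises to a triple bond.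

So what would someone reason from that alone? The forecaster reasoned that dinitrogen would be an extremely stable fragment and that the conjugated diene would add to the driving force. It concluded that the step should run strongly downhill. From that the forecaster expected an early transition state, one lying on the reactant side. The barrier was thought to rest mainly on the high intrinsic ease of losing dinitrogen from such an azo ring. The forecaster judged that the two breaking bonds would be inequivalent. Any partial radical or cationic character at C5 should be stabilised by the three-membered ring as the bond loosened. The methylene end at C7 would get no such help. It expected C5-N1 to stretch further than C7-N8 at the transition state.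

Now for the calculation, and for the ring's two bonds one at a time. On the cyclopropyl side, the path runs from a C5-N1 distance of 1.51 Å at the reactant end of the path to a C5-N1 distance of 1.86 Å at the transition state. The forecast of 2.20 Å for C5-N1 was 0.34 Å too long. On the methylene side, the optimised structures give a C7-N8 distance of 1.50 Å at the reactant end of the path and a C7-N8 distance of 1.83 Å at the transition state. For this bond, the forecast of 2.05 Å for C7-N8 was 0.22 Å too long. Set side by side, C5-N1 at the transition state, 1.86 Å, and C7-N8, 1.83 Å, are about the same.

How high is the climb to this structure? Here a word on the energies comes first: what follows is electronic energy at B3LYP-D3(BJ)/def2-TZVP on geometries from B3LYP-D3(BJ)/def2-SVP in the gas phase wherever nothing else is named, with each barrier counted from the minimum at the reactant end of the path. On the geometries optimised at B3LYP-D3(BJ)/def2-SVP, the saddle point's and those of the minima on both sides, the barrier in electronic energy above the minimum at the reactant end of the path in the gas phase comes to 10.9 kcal/mol at B3LYP-D3(BJ)/def2-SVP, 13.3 kcal/mol at M06-2X/def2-TZVP, 14.6 kcal/mol at ωB97M-V/def2-TZVP, 15.2 kcal/mol at ωB97X-D/def2-TZVP and 9.3 kcal/mol at B3LYP-D3(BJ)/def2-TZVP. The blind forecast of 27.0 kcal/mol for the barrier in electronic energy above the minimum at the reactant end of the path at B3LYP-D3(BJ)/def2-TZVP//B3LYP-D3(BJ)/def2-SVP in the gas phase was 17.7 kcal/mol too high. The calculation assigns the whole step a -39.4 kcal/mol reaction energy in electronic energy between the minima at the two ends of the path at B3LYP-D3(BJ)/def2-TZVP//B3LYP-D3(BJ)/def2-SVP in the gas phase.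

How far have the bonds come at that point? By bond order is meant the Wiberg bond order in the IAO basis, by charge the IAO charge, at B3LYP-D3(BJ)/def2-SVP. The two breaking bonds stand at a bond order of 0.56 for C5-N1 at the transition state and a bond order of 0.59 for C7-N8. Around them the ring shows a bond order of 1.24 for C5-C2, a bond order of 1.27 for C4-C7 and a bond order of 2.35 for N8-N1. The former double bond of the chain shows a bond order of 1.60 for C2-C4. C5-N1 has made 41% of its change in bond order, and C7-N8 has made 39% of its change in bond order. The two breaking bonds have made 40% of their change in bond order on average. At the transition state, C5-N1 and C7-N8 are about equally far along. Along the path the bonds change in one stage, and along the path C5-N1 and C7-N8 change together. On the position of the transition state, the blind forecast that the transition state would be early holds: the transition state is early.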